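In `COC[C:2]([CH-:6][N+:5](C)=[CH2:7])=[C:4](C)[CH3:9]>>COC/[C:2](=[CH:6]/[N:5](C)[CH3:7])[C:4](C)=[CH2:9]` one bond has to be made and one broken: H9-C7 forms and H9-C9 breaks. The step drawn here, read from left to right, is a [1,6] shift of hydrogen from a methyl group, cis to the dipole on the far carbon of the vinyl group, to the methylene end of a vinyl azomethine ylide, giving an N-methyl-1-aminodiene.

What is the molecule on the left? It is neutral overall and carries two formal charges, the negative one on C6 and the positive one on N5. C7 is the methylene end, joined to N5 by a double bond. The vinyl group is the double bond C4-C2, with C6 attached at C2 and with C9, the methyl group that holds H9, attached at C4.

What else has to change in the drawing with H9 on C7? N5-C7 drops to a single bond. C2-C6 rises to a double bond. C4-C2 drops to a single bond. C9-C4 rises to a double bond.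

What stands on the right? It is a molecule with no formal charge on any atom. C7 is now a methyl group on N5, and C9 is a terminal methylene carbon.

What else sits at the reacting atoms? C4 carries a second methyl group, C2 a methoxymethyl group, N5 a methyl group besides C7, and C6 a single hydrogen.

Throughout this class one molecule becomes another; the geometries, the harmonic frequencies and the energies all come from one level, B3LYP-D3(BJ)/def2-SVP in the gas phase; both reaction energies are taken between the reactant and the product, each at its lowest located minimum, the reactant side's energy being taken off the product side's; 298.15 K, every species an ideal gas at 1 atm; the entropy term means minus the temperature times the entropy of the product side less that of the reactant side, so lost entropy shows as a plus. The electronic reaction energy of this step, -24.1 kcal/mol, becomes -23.1 kcal/mol in free energy: the correction amounts to +1.0 kcal/mol. By itself the entropy term is +0.3 kcal/mol: no molecule is gained or lost, so almost none of the free motion becomes vibration, or vibration free motion; beside the entropy term stands +0.7 kcal/mol of zero-point energy and thermal enthalpy.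

Class aside, over 17,607 computed steps in which one molecule becomes another, none larger than 26 non-hydrogen atoms, the correction has a median of +0.1 kcal/mol, and four in five lie between -1.6 kcal/mol and +3.1 kcal/mol; for any such step of a class not counted here the rule by the count of molecules lets the electronic reaction energy stand as the estimate; margin 3.0 kcal/mol. Counting this class alone, 127 steps give a median correction of +1.4 kcal/mol, four in five between +0.3 kcal/mol and +2.5 kcal/mol; this step lies inside that range. The reaction energy in free energy of a further step of this class is estimated as its electronic reaction energy plus 1.4 kcal/mol, the margin being 1.1 kcal/mol, and at least four in five of the counted corrections lie that near the median; such a margin covers the correction alone and says nothing of how accurate either reaction energy is; a class whose margin is over half of its median (1.1 kcal/mol on 1.4 kcal/mol) settles the correction's sign in four cases of five and leaves its size between +0.3 kcal/mol and +2.5 kcal/mol: the sign carries over, the amount does not.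

Here the rule by the count of molecules leaves -24.1 kcal/mol as it stands, and the calculation gives -23.1 kcal/mol: a gap of 1.0 kcal/mol, inside that rule's margin of 3.0 kcal/mol. With the class's median instead, -24.1 kcal/mol plus 1.4 kcal/mol makes -22.7 kcal/mol, 0.4 kcal/mol away from the computed -23.1 kcal/mol, inside the class's margin of 1.1 kcal/mol; the nearer estimate is the class's.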